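The acetyl(methyl)amino member: `CC(=O)N(C)[C@]1(C)C[C@@H:4]2[CH:1]=[N:8][C@H:2]1[N:5]=[N:9]2>>CC(=O)N(C)[C@]1(C)C[CH:4]=[CH:1][N:8]=[CH:2]1.[N:9]#[N:5]`. The methyl member: `CC1(C)C[C@@H:4]2[CH:1]=[N:8][C@H:2]1[N:5]=[N:9]2>>CC1(C)C[CH:4]=[CH:1][N:8]=[CH:2]1.[N:9]#[N:5]`. The two reactions shown share their class: either one, taken from left to right as drawn, is a retro-Diels-Alder loss of dinitrogen from the bridged adduct of an azine and an alkene or allene.

Same in both: the left-hand side is one bicyclic molecule with bridgeheads C2 and C4, linked by three two-atom bridges. One bridge is N5 and N9, double-bonded to each other. Another is C1 and N8, also double-bonded. The third is a quaternary carbon bonded to C2 and a methylene bonded to C4. The right-hand side is two molecules: dinitrogen, made of N5 and N9, and a six-membered ring of C4, C1, N8, C2, the quaternary carbon and the methylene. Two bonds break, C4-N9 and N5-C2. No new bond joins atoms that were unbonded on the left. Among the atoms that stay bonded, N9-N5 rises to a triple bond, C4-C1 and C2-N8 each rise to a double bond, and N8-C1 drops to a single bond. The one changed group sits on the quaternary carbon, alongside a methyl group common to both: acetyl(methyl)amino, attached through its nitrogen, in the acetyl(methyl)amino member, and methyl in the methyl member. On both sides that carbon is bonded to C2, which puts the group next to an atom whose bonds change, and the methylene separates that carbon from C4.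

Two reaction energies within 1.0 kcal/mol of each other are too close to call; otherwise the more negative one is named as the lower; in the solvent model no structure is relaxed again: reactants and products stand as optimised in the gas phase; one definition serves both members: right-hand side less left-hand side, taken between the separate, relaxed molecules of the two sides; the four reaction energies are electronic energies, computed at B3LYP-D3(BJ)/def2-SVP. The reaction energies in the gas phase are -29.7 kcal/mol (the acetyl(methyl)amino member) and -30.3 kcal/mol (the methyl member), 0.6 kcal/mol from each other: no lower member is named. For the reaction energy in a conductor-like polarizable continuum model of acetonitrile the calculation returns -29.8 kcal/mol for the acetyl(methyl)amino member and -27.6 kcal/mol for the methyl member; the two differ by 2.2 kcal/mol, with the acetyl(methyl)amino member the lower. The methyl member's reaction energy less the acetyl(methyl)amino member's equals the energy of an exchange on paper, in which the methyl member's reaction runs forwards and the acetyl(methyl)amino member's backwards. Between the gas phase and the conductor-like model of acetonitrile the shifts in reaction energy are -0.1 kcal/mol for the acetyl(methyl)amino member, +2.7 kcal/mol for the methyl member; with its sign, the difference is -0.6 kcal/mol before and +2.2 kcal/mol after the change, 2.8 kcal/mol apart. For 416 counted pairs from 385 reactions of the class, the median sizes are 2.4 kcal/mol for the shift of a reaction energy and 0.3 kcal/mol for the change of a difference; in eight pairs out of ten the change stays at 0.7 kcal/mol or less; of 191 pairs with a lower member in the gas phase, that member is still the lower in the conductor-like model of acetonitrile in 157, the other one in none, and the call is too close in 34; the pairs counted for the class include this pair. For a pair of the class that was not counted, no correction is applied: the difference in the gas phase is taken over in the conductor-like model of acetonitrile, and eight times out of ten that misses by 0.7 kcal/mol or less; the lower member stays the lower in 157 of 191 pairs that can be ranked; single reaction energies are shifted at least twice as much, 2.4 kcal/mol against 0.3 kcal/mol in the median; what is measured is the change of medium, not the error of the continuum model. Carried over unchanged, this pair's difference would be off by 2.8 kcal/mol, outside the 0.7 kcal/mol allowed; the call is too close in the gas phase; in the conductor-like model of acetonitrile the lower reaction energy belongs to the acetyl(methyl)amino member.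

How often such an estimate holds was counted on some computed cases of the class; for further cases it may hold less often.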